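`C/[CH:8]=[N+:6](/C)[O-:7].CCOC[C:1]#[CH:2]>>CCOC[C:1]1=[CH:2][C@@H:8](C)[N:6](C)[O:7]1`

`C/[CH:8]=[N+:6](/C)[O-:7].FC(F)(F)OC[C:1]#[CH:2]>>C[C@H:8]1[N:6](C)[O:7][C:1](COC(F)(F)F)=[CH:2]1`

As drawn, from left to right, either reaction is a 1,3-dipolar cycloaddition of a nitrone to an alkyne.

Common to the ethoxy member and the trifluoromethoxy member is the nitrone, whose atoms C8, N6 and O7 make up the dipole: C8 carries a methyl group and a hydrogen, N6 carries a second methyl group and the formal positive charge, and O7 carries the formal negative charge. Each alkyne is terminal: C2 carries a hydrogen, and C1 carries a methylene group. In both reactions two bonds form, C8-C2 and O7-C1, and no bond breaks as drawn. C8-N6 drops to a single bond, and the triple bond C2-C1 drops to a double bond. The one group that is changed is the alkoxy group on that methylene: ethoxy in the ethoxy member, trifluoromethoxy in the trifluoromethoxy member. The methylene carbon separates this group from C1, the atom that takes up the new bond to O7. Each product is a ring of five atoms, linked in the sequence O7, N6, C8, C2, C1, with its double bond between C1 and C2. C8 and N6 keep their methyl groups, C8 is a stereocentre, and C1 keeps the methylene group with its alkoxy group.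

Both kinds of energy rest on the geometries computed at B3LYP-D3(BJ)/def2-SVP, and the harmonic frequencies are computed there too; all barriers here come from one level, B3LYP-D3(BJ)/def2-SVP, in the gas phase; two barriers that lie 1.0 kcal/mol or less apart count as too close to call; the two barriers have the same kind of zero: the separated molecules; the zero-point-corrected energy is the electronic energy plus the zero-point energy of the harmonic vibrations.

In electronic energy one finds a barrier of 8.1 kcal/mol for the ethoxy member and of 5.2 kcal/mol for the trifluoromethoxy member: the two lie 2.9 kcal/mol apart, and the trifluoromethoxy member has the lower barrier.

For the ethoxy member the barrier in the zero-point-corrected energy is 9.4 kcal/mol, for the trifluoromethoxy member it is 6.4 kcal/mol; between the two lies a gap of 3.0 kcal/mol, the trifluoromethoxy member being the lower.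

The change from electronic energy to the zero-point-corrected energy moves the ethoxy member's barrier by +1.3 kcal/mol and the trifluoromethoxy member's by +1.2 kcal/mol: the gap (the trifluoromethoxy member's barrier less the ethoxy member's) goes from -2.9 kcal/mol to -3.0 kcal/mol and so moves by 0.1 kcal/mol.

Across 266 counted pairs of 274 reactions in this class, a gap moves by 0.1 kcal/mol in the median where a barrier moves by 1.2 kcal/mol (sizes alone), and by 0.3 kcal/mol or less in eight pairs of ten; of the 183 pairs whose gap is called in electronic energy, the order in the zero-point-corrected energy is the same in 178, the reverse in none and too close to call in 5; this pair is among those counted.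

Where a further pair of the class comes in, what the gap is in electronic energy serves as the estimate in the zero-point-corrected energy, and eight of ten stay within 0.3 kcal/mol of that; the barriers themselves move at least twice as far: 1.2 kcal/mol in the median against 0.1 kcal/mol; these numbers are on the change of the kind of energy alone, not on how true the harmonic treatment is.

The gap of this pair moves by 0.1 kcal/mol, which lies within the 0.3 kcal/mol that covers eight cases of ten; the pair's order holds: the trifluoromethoxy member has the lower barrier in electronic energy and in the zero-point-corrected energy.

How often such an estimate holds was counted on some computed cases of the class; for further cases it may hold less often.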